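Question: for the addition of `C=CC` to `O=C(O)O` that gives `CC1COC1(O)O`, state which bonds change and follow the reaction along its computed path.

Answer. The labelled reaction is `O[C:5](O)=[O:7].C[CH:9]=[CH2:1]>>C[CH:9]1[C:5](O)(O)[O:7][CH2:1]1`. In the first reactant, C5 is the carbonyl carbon. It carries two hydroxyl groups and is doubly bonded to O7. In the second reactant, C9 and C1 are the two alkene carbons. C9 bears the methyl group and one hydrogen, while C1 is the unsubstituted methylene end.

The product is a four-membered ring made of three carbons and one oxygen. To reach it, C9-C5 forms and C1-O7 forms. The alkene bond C9-C1 drops to a single bond, and the carbonyl bond C5-O7 drops to a single bond as well. Both hydroxyl groups stay on C5, and the methyl group stays on C9, next to the carbon that holds the two hydroxyl groups. At the transition state the reacting atoms form a ring of four atoms.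

Four questions are open. How do the bond changes spread over the path? Where on the path does the transition state lie? How high is the barrier? How do the two new bonds stand near the product end?

Two conventions come before the numbers. For the energies, energies are given in electronic energy at B3LYP-D3(BJ)/def2-SVP in the gas phase, unless something else is named, and a barrier is counted from the complex of the two partners. For the bonds, by bond order is meant the Wiberg bond order in the IAO basis, by charge the IAO charge.

On the spread of the bond changes the calculation finds that along the path the bonds change in one stage.

The place to look on the reactant side of the summit is the pair of contacts between the two molecules, carbon to carbon and carbon to oxygen. 25% into the stretch of the path in which the bonds change, the electronic energy at B3LYP-D3(BJ)/def2-SVP in the gas phase stands at 60.2 kcal/mol above the complex of the two partners; C9-C5 is 2.09 Å long (bond order 0.21), C1-O7 is 2.00 Å long (0.17).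

Next comes the position of the summit itself. On the same scale, the transition state lies at 38% of the stretch of the path in which the bonds change. As a description of its character, judged by how far the bond changes have come, the transition state is central.

The height of the summit is the third question. The path's own level yields a 64.3 kcal/mol barrier in electronic energy above the complex of the two partners at B3LYP-D3(BJ)/def2-SVP in the gas phase. A single-point energy on the same geometries returns a 64.5 kcal/mol barrier in electronic energy above the complex of the two partners at ωB97M-V/def2-TZVP//B3LYP-D3(BJ)/def2-SVP in the gas phase.

What remains is the product end of the path, where the same two contacts are to be read as ring bonds. 95% into the stretch of the path in which the bonds change, the electronic energy at B3LYP-D3(BJ)/def2-SVP in the gas phase stands at 26.6 kcal/mol above the complex of the two partners; C9-C5 is 1.66 Å long (bond order 0.87), C1-O7 is 1.59 Å long (0.88).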